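`O=[S@@:6]1[CH2:3][C:7](c2cccc(Cl)c2)=[CH:8][CH2:1][O:5]1`

Which number is "the barrier" when this ring gives up its sulfur dioxide?

Two bonds have to break, C3-S6 and C1-O5, in `O=[S@@:6]1[CH2:3][C:7](c2cccc(Cl)c2)=[CH:8][CH2:1][O:5]1>>O=[S:6]=[O:5].Clc1cccc([C:7](=[CH2:3])[CH:8]=[CH2:1])c1`. That answer depends on the energy you mean, so let us begin with the molecule. Read the ring atoms in order: S6, C3, C7, C8, C1, O5, and back to S6, a ring of six atoms. The chlorophenyl group stands on C7, and S6 also carries an oxygen outside the ring. No new bond joins two separate atoms. Instead, C3-C7 rises to a double bond, C8-C1 rises to a double bond, and C7-C8 drops to a single bond. O5-S6 rises to a double bond as well. The four carbons C3, C7, C8 and C1 leave as the diene `C=CC(=C)c1cccc(Cl)c1`, and S6 leaves with its two oxygens as `O=S=O`.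

As drawn, from left to right, this step is a retro-hetero-Diels-Alder loss of sulfur dioxide from a sultine to a diene.

Three questions are now open. How high is the saddle point on the way there? Does its height stay one number when the kind of energy changes? And where does the step end, measured from where it began?

For a common footing, barriers are counted from the reactant at its lowest located minimum; unless something else is named they are given in electronic energy, in the gas phase, at ωB97M-V/def2-TZVP//B3LYP-D3(BJ)/def2-SVP. On that footing the calculation finds a barrier of 25.6 kcal/mol in electronic energy above the reactant at its lowest located minimum at ωB97M-V/def2-TZVP//B3LYP-D3(BJ)/def2-SVP in the gas phase.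

Now take the ladder one rung at a time, keeping the same saddle point and the same reactant throughout. Zero-point energy is the first rung, with a barrier of 23.9 kcal/mol in electronic energy with zero-point energy above the reactant at its lowest located minimum at ωB97M-V/def2-TZVP//B3LYP-D3(BJ)/def2-SVP in the gas phase. Enthalpy is the second rung, with a barrier of 24.0 kcal/mol in enthalpy above the reactant at its lowest located minimum at ωB97M-V/def2-TZVP//B3LYP-D3(BJ)/def2-SVP in the gas phase. Free energy is the third rung, with a barrier of 23.9 kcal/mol in free energy (harmonic, 1 atm) above the reactant at its lowest located minimum at ωB97M-V/def2-TZVP//B3LYP-D3(BJ)/def2-SVP in the gas phase.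

The next rung changes how soft vibrations are handled. The treatment of low modes after Grimme places the entropy of each vibration between that of a harmonic oscillator and that of a free rotor, closer to the rotor the softer the vibration, while zero-point energy and enthalpy stay harmonic. With this treatment the calculation arrives at a barrier of 23.8 kcal/mol in free energy (low modes after Grimme, 1 atm) above the reactant at its lowest located minimum at ωB97M-V/def2-TZVP//B3LYP-D3(BJ)/def2-SVP in the gas phase.

The last rung is the standard state. The harmonic treatment there comes to a barrier of 23.9 kcal/mol in free energy (harmonic, 1 M) above the reactant at its lowest located minimum at ωB97M-V/def2-TZVP//B3LYP-D3(BJ)/def2-SVP in the gas phase. The treatment after Grimme there comes to a barrier of 23.8 kcal/mol in free energy (low modes after Grimme, 1 M) above the reactant at its lowest located minimum at ωB97M-V/def2-TZVP//B3LYP-D3(BJ)/def2-SVP in the gas phase.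

That leaves the far end of the step. The step has a reaction energy of 7.6 kcal/mol in electronic energy between the minima at the two ends of the path at B3LYP-D3(BJ)/def2-SVP in the gas phase. The step has a reaction energy of 5.6 kcal/mol in electronic energy between the minima at the two ends of the path at ωB97M-V/def2-TZVP//B3LYP-D3(BJ)/def2-SVP in the gas phase. The path computed for this step runs through the exo saddle point, though the endo one is lower in energy.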